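The reaction as drawn is `O=[C:7]=[CH2:9].[H]/N=C(/C)[CH2:2][CH3:6]>>O=[CH:7][CH3:9].[H]/N=C(/C)[CH:2]=[CH2:6]`. A class here gathers steps in which the same bonds change; in this step two carbon-hydrogen bonds form, two carbon-hydrogen bonds break, a carbon-carbon single bond becomes a double bond and a carbon-carbon double bond becomes a single bond; its fellow members are steps that start from two molecules, from a public data set, recomputed here. The class takes in which changing bonds share an atom and leaves out all else in a structure; in size the members go up to 10 non-hydrogen atoms.

C9-H6 forms and C7-H2 forms, and C6-H6 breaks and C2-H2 breaks. C2-C6 rises to a double bond, and C9-C7 drops to a single bond. One molecule is ketene, `[CH2:9]=[C:7]=O`: C7 is its central carbon, double-bonded to oxygen and to C9, and C9 is a methylene end bearing two hydrogens. The other is the imine of ethyl methyl ketone, `[H]/N=C(/C)[CH2:2][CH3:6]`, with a hydrogen on its nitrogen. The imine carbon bears a methyl group and C2. C2 is a methylene carbon that carries H2 and one further hydrogen and is bonded to C6. C6 is the methyl end of the ethyl group, with H6 and two further hydrogens. At the saddle point the reacting atoms C7, C9, H6, C6, C2 and H2 form a ring of six atoms. New in the products is acetaldehyde, `[CH3:9][CH:7]=O`, in which C7 is an aldehyde carbon bearing the former H2 and C9 is a methyl carbon bearing the former H6, and a vinyl group on the imine carbon of `[H]/N=C(/C)[CH:2]=[CH2:6]`, with one hydrogen on C2 and two on C6.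

The two barriers are taken from the separated molecules; one level serves throughout, B3LYP-D3(BJ)/def2-SVP in the gas phase, for geometries and harmonic frequencies too; in this class two molecules meet at the saddle point. No vibration is ever at rest; what all of them keep at absolute zero is the zero-point energy, and its change enters the barrier. With zero-point energy the barrier of this step reads 50.8 kcal/mol, in electronic energy 53.8 kcal/mol: they differ by the correction, -3.0 kcal/mol. Counted over 74 of the class's steps, the correction has a median of -3.3 kcal/mol; the middle four fifths reach from -4.0 kcal/mol to -2.7 kcal/mol; the step told here lies inside that range. To estimate a further step of this class, take 3.3 kcal/mol off its electronic barrier and expect to be within 0.7 kcal/mol, as for at least four in five counted steps. Tried on this step: 53.8 kcal/mol with 3.3 kcal/mol taken off comes to 50.5 kcal/mol; the calculation gives 50.8 kcal/mol: 0.3 kcal/mol off, inside the margin. This step's electronic barrier is better taken from ωB97M-V/def2-TZVP, which on the same geometries gives 65.0 kcal/mol.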